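In `c1ccc(-c2ccccc2[C:7]2=[CH:1][C:5](=[O:6])[C:3](=[O:9])[O:8]2)nc1>>c1ccc(-c2ccccc2[C:7]([CH:1]=[C:5]=[O:6])=[O:8])nc1.[C-:3]#[O+:9]` the bonds that have to break are O8-C3 and C3-C5, and no bond forms between atoms that were apart. As drawn, from left to right, this step is a loss of carbon monoxide from a furan-2,3-dione to an alpha-oxoketene. The reactant `[O:6]=[C:5]1[CH:1]=[C:7](c2ccccc2-c2ccccn2)[O:8][C:3]1=[O:9]` is a five-membered ring of C7, C1, C5, C3 and O8, with O8 as its one ring oxygen. C3 and C5 are neighbouring carbonyl carbons in that ring: C3 bears O9 and C5 bears O6. O8 links C3 to C7, and C3 is the carbonyl carbon of a cyclic ester. C7 and C1 share the one carbon-carbon double bond of the ring, and C1 carries one hydrogen. C7 also carries a phenyl ring, and the ortho position of that phenyl ring bears a pyridine ring, attached through the carbon next to the pyridine nitrogen. Loss of both ring bonds at C3 frees C3 and O9 as carbon monoxide `[C-:3]#[O+:9]`, drawn with a triple bond between them, a formal negative charge on C3 and a formal positive charge on O9. The remaining ring atoms form the open chain of `[O:6]=[C:5]=[CH:1][C:7](=[O:8])c1ccccc1-c1ccccn1`, which runs O8, C7, C1, C5, O6 in that order. O8-C7 rises to a double bond, and C7 is now a ketone carbon bonded to the phenyl ring and to C1. C1-C7 drops to a single bond, while C5-C1 rises to a double bond. C5 is the ketene carbon, with double bonds to both C1 and O6. Every barrier here is an electronic energy at B3LYP-D3(BJ)/def2-SVP; every barrier is taken from the reactant at its lowest located minimum; the structures are the gas-phase ones throughout, and a solvent model is laid on them in single-point calculations. This step's barrier stands at 31.6 kcal/mol in a conductor-like polarizable continuum model of acetonitrile and at 32.9 kcal/mol in the SMD (solvation model based on density) continuum model of acetonitrile, and the shift is +1.3 kcal/mol. Taking the 368 counted steps of the class together, the shift of the barrier has +1.2 kcal/mol as its median and +0.9 kcal/mol to +1.5 kcal/mol as the span of eight in ten; this step belongs to those counted and lies within that span. When a further step of the class is taken up, the barrier in the SMD model of acetonitrile is estimated as the one in the conductor-like model of acetonitrile plus 1.2 kcal/mol, the margin being 0.3 kcal/mol, the span's greatest distance from the median; what the margin covers is the shift's spread among the counted steps, not a model's error. On the present step 31.6 kcal/mol plus 1.2 kcal/mol comes out at 32.8 kcal/mol, while the SMD model of acetonitrile gives 32.9 kcal/mol, and that leaves 0.1 kcal/mol, inside the margin; the barrier in the conductor-like model of acetonitrile, left as it is, lies 1.3 kcal/mol from the value computed in the SMD model of acetonitrile.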